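`c1cc([C@H:8]2[CH:3]=[CH:9][CH2:6]2)co1>>c1cc(/[CH:8]=[CH:3]/[CH:9]=[CH2:6])co1`

`c1ccc(C[C@H:8]2[CH:3]=[CH:9][CH2:6]2)cc1>>c1ccc(C/[CH:8]=[CH:3]/[CH:9]=[CH2:6])cc1`

Taken from left to right as drawn, the one reaction is an electrocyclic ring opening of a cyclobutene and so is the other.

The single change between the two structures is the group on C8: the 3-furyl member carries a 3-furyl group there, the benzyl member a benzyl group. On the left-hand side of each reaction stands a four-membered carbon ring with one double bond in it, and the group is a substituent on that ring. On the right-hand side stands an open chain of four carbons with two double bonds, and the group is a substituent at one end of that chain. C8-C6 breaks, so the ring is gone. C8-C3 rises to a double bond and C9-C6 rises to a double bond, which leaves C6 as a methylene end. C3-C9 drops to a single bond. Both members share these changes. On both sides C8 bears the group, and C8 is one of the atoms whose bonds change. In the 3-furyl member a carbon of the furan ring is bonded directly to C8. In the benzyl member a methylene carbon is bonded to C8, and the benzene ring sits on that methylene carbon, next to C8.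

The reaction energies compared are electronic ones, from the single level B3LYP-D3(BJ)/def2-SVP; which member has the lower, that is the more negative, reaction energy is said only for differences above 1.0 kcal/mol; the structures of reactants and products were optimised once, in the gas phase, and both media use them; either member's reaction energy is a difference between the reactant and the product, each at its lowest located minimum: right-hand side less left-hand side.

The 3-furyl member's reaction energy in the gas phase amounts to -17.7 kcal/mol, the benzyl member's to -12.9 kcal/mol; the two differ by 4.8 kcal/mol, with the 3-furyl member the lower.

In a conductor-like polarizable continuum model of acetonitrile the reaction energy of the 3-furyl member is -18.8 kcal/mol and that of the benzyl member -13.7 kcal/mol; the two differ by 5.1 kcal/mol, with the 3-furyl member the lower.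

Subtracting the 3-furyl member's reaction energy from the benzyl member's gives the energy of a formal exchange: the benzyl member's reaction forwards, the 3-furyl member's backwards.

On going from the gas phase to the conductor-like model of acetonitrile the reaction energy of the 3-furyl member shifts by -1.1 kcal/mol, the one of the benzyl member by -0.8 kcal/mol: the difference goes from +4.8 kcal/mol to +5.1 kcal/mol, a change of 0.3 kcal/mol.

Within the class (177 counted pairs from 120 reactions), one reaction energy shifts by 0.6 kcal/mol and a pair's difference by 0.3 kcal/mol (median sizes); in eight pairs out of ten the difference changes by 0.7 kcal/mol at most; a lower member can be named in the gas phase in 114 pairs: in the conductor-like model of acetonitrile the same member is lower in 107, the other in none, and the call is too close in 7; this pair was itself counted.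

For a pair of the class that was not counted, estimate the difference in the conductor-like model of acetonitrile by the one in the gas phase; eight times out of ten the two lie within 0.7 kcal/mol; the lower member stays the lower in 107 of 114 pairs that can be ranked; one reaction energy alone shifts by 0.6 kcal/mol in the median, at least double the 0.3 kcal/mol of a difference; the 0.7 kcal/mol reflects how the differences scatter, not how accurate the continuum model is.

This pair: a change of 0.3 kcal/mol in the difference, within the 0.7 kcal/mol that covers eight pairs in ten; in the gas phase as in the conductor-like model of acetonitrile, the lower reaction energy belongs to the 3-furyl member.

How often such an estimate holds was counted on some computed cases of the class; for further cases it may hold less often.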